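`C[C:3](C)=[C:7](N)[CH:1](O)[OH:9]`

The bonds change within a ring of four atoms at the saddle point: O9, C1, C7 and C3. That ring is read straight off the labelled reaction, `C[C:3](C)=[C:7](N)[CH:1](O)[OH:9]>>C[C:3](C)([OH:9])/[C:7](N)=[CH:1]/O`.

In the reactant `C[C:3](C)=[C:7](N)[CH:1](O)[OH:9]`, C1 carries two hydroxyl groups and a hydrogen. C7 carries the amino group, and C3 carries two methyl groups. One hydroxyl group, the one with O9, leaves C1 and ends up on C3. In bond terms, C1-O9 breaks and C3-O9 forms. Between the two ends, C3-C7 drops to a single bond, and C7-C1 rises to a double bond. The product `C[C:3](C)([OH:9])/[C:7](N)=[CH:1]/O` has a hydroxyl group on the carbon with the two methyl groups, and the other hydroxyl group stays on C1. It is a shift of a hydroxyl group from one end of a chain of three carbons to the other end.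

The saddle point and the minima on both sides were optimised at B3LYP-D3(BJ)/def2-SVP. The other levels are single points on those structures.

For somebody who wants to use such a number, these questions are open. How high is the barrier for this hydroxyl shift? What does each of the other levels give for it? Where does the product lie against the reactant?

One convention comes ahead of the energies: what follows is electronic energy at B3LYP-D3(BJ)/def2-SVP in the gas phase wherever nothing else is named, with each barrier counted from the minimum at the reactant end of the path.

On the height of the climb, keeping the structures of the saddle point and of the minima on both sides as B3LYP-D3(BJ)/def2-SVP gave them, the barrier in electronic energy above the minimum at the reactant end of the path in the gas phase is 62.3 kcal/mol at B3LYP-D3(BJ)/def2-SVP, 63.8 kcal/mol at B3LYP/def2-SVP and 62.8 kcal/mol at ωB97M-V/def2-TZVP.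

Now the reaction energies. With the geometry's own level, the step has a reaction energy of 3.7 kcal/mol in electronic energy between the minima at the two ends of the path at B3LYP-D3(BJ)/def2-SVP in the gas phase. The single points on the same structures give a reaction energy of 4.5 kcal/mol in electronic energy between the minima at the two ends of the path at B3LYP/def2-SVP//B3LYP-D3(BJ)/def2-SVP in the gas phase. The third level yields a reaction energy of 3.4 kcal/mol in electronic energy between the minima at the two ends of the path at ωB97M-V/def2-TZVP//B3LYP-D3(BJ)/def2-SVP in the gas phase.

Then the shifts against the geometry's own level, in the same order of levels. For the barrier, in electronic energy in the gas phase, the change from B3LYP-D3(BJ)/def2-SVP to B3LYP/def2-SVP//B3LYP-D3(BJ)/def2-SVP raises the barrier, counted from the minimum at the reactant end of the path, by 1.5 kcal/mol. As for the third level, in electronic energy in the gas phase, the change from B3LYP-D3(BJ)/def2-SVP to ωB97M-V/def2-TZVP//B3LYP-D3(BJ)/def2-SVP moves the barrier, counted from the minimum at the reactant end of the path, by 0.5 kcal/mol, which counts as about the same.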